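`N#CC[C:1]1=[C:9](C(F)(F)F)[C@@H:4]2CC[C@H:6]1[C:2]2=[O:7]`

Each of the four ketones in this series is a bridged bicycle, and the groups around the reacting atoms can be read straight from the drawing. The ketone carbon C2 forms a bridge of a single atom between the bridgehead carbons C4 and C6, and each bridgehead carries one hydrogen. A saturated bridge of two methylene carbons links C4 and C6 as well, and the third link between them is the double bond between C9 and C1. C9 is joined to C4 and bears a trifluoromethyl group in all four members. C1 is joined to C6 and bears the group that varies. The varied group thus stands on none of the atoms that lose a bond to C2: it sits one bond from C6 and two bonds from C2.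

The reaction is the same throughout, and the cyanomethyl member can stand for the others: `N#CC[C:1]1=[C:9](C(F)(F)F)[C@@H:4]2CC[C@H:6]1[C:2]2=[O:7]>>N#CC[C:1]1=[CH:6]CC[CH:4]=[C:9]1C(F)(F)F.[C-:2]#[O+:7]`. C4-C2 breaks and C6-C2 breaks, and C2 leaves with O7 as carbon monoxide, `[C-]#[O+]`. C4-C9 rises to a double bond, C1-C6 rises to a double bond, C2-O7 rises to a triple bond, and C9-C1 drops to a single bond. What stays behind is a six-membered ring with two double bonds, here `N#CCC1=CCCC=C1C(F)(F)F`. No bond of the methylene bridge stands among those that change, and none within the varied group does either.

The members differ in what is bonded to C1, and the drawings sort them into two pairs. In the cyanomethyl member, `N#CC[C:1]1=[C:9](C(F)(F)F)[C@@H:4]2CC[C@H:6]1[C:2]2=[O:7]`, and the acetoxymethyl member, `CC(=O)OC[C:1]1=[C:9](C(F)(F)F)[C@H:4]2CC[C@@H:6]1[C:2]2=[O:7]`, a methylene carbon stands on C1, with the cyano group or the acetoxy oxygen one atom further out. In the formyl member, `O=C[C:1]1=[C:9](C(F)(F)F)[C@@H:4]2CC[C@H:6]1[C:2]2=[O:7]`, and the ethoxycarbonyl member, `CCOC(=O)[C:1]1=[C:9](C(F)(F)F)[C@H:4]2CC[C@@H:6]1[C:2]2=[O:7]`, the atom on C1 is a carbonyl carbon, joined directly to the ring. One pair thus puts a saturated carbon on C1, and the other an unsaturated one.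

Three questions are open. How high is the climb to the loss of carbon monoxide in each member? How far have the two bonds to C2 come at the transition state, and does the answer change with the group on C1? And which quantity, if any, moves with the barrier from member to member?

Energies come in at this point, and throughout this discussion barriers are counted from the reactant at its lowest located minimum; unless something else is named they are given in electronic energy, in the gas phase, at ωB97M-V/def2-TZVP//B3LYP-D3(BJ)/def2-SVP. In the calculation the members stand in rising order of the barrier in electronic energy above the reactant at its lowest located minimum at ωB97M-V/def2-TZVP//B3LYP-D3(BJ)/def2-SVP in the gas phase: the ethoxycarbonyl member, 35.0 kcal/mol, and the formyl member, 35.1 kcal/mol, about the same; the cyanomethyl member, 37.1 kcal/mol, and the acetoxymethyl member, 37.3 kcal/mol, about the same. Between them the four span a range of 2.3 kcal/mol between the lowest and the highest value of the barrier in electronic energy above the reactant at its lowest located minimum at ωB97M-V/def2-TZVP//B3LYP-D3(BJ)/def2-SVP in the gas phase in the series.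

What of the energy of the whole change, from the bicycle to the six-membered ring and carbon monoxide? In rising order of the reaction energy in electronic energy between the separate, relaxed molecules of the two sides at ωB97M-V/def2-TZVP//B3LYP-D3(BJ)/def2-SVP in the gas phase: the ethoxycarbonyl member, 5.8 kcal/mol, and the cyanomethyl member, 5.9 kcal/mol, and the formyl member, 6.2 kcal/mol, about the same; the acetoxymethyl member, 8.0 kcal/mol.

The bonds themselves come next, and here charges are IAO charges and bond orders are Wiberg bond orders in the IAO basis, at B3LYP-D3(BJ)/def2-SVP. As for the place of the saddle point along the path, the transition state is central in all four members. C4 is the bridgehead on the side of the trifluoromethyl group, joined to C9. How far has C4-C2 come at the transition state? In rising order of the share of its change in bond order that C4-C2 has made at the transition state: the cyanomethyl member, 54%, and the acetoxymethyl member, 55%, about the same; the ethoxycarbonyl member, 61%; the formyl member, 67%.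

Does the barrier go along with how far C4-C2 has come at the transition state?

Among the four members, in every pair that differs in both, the lower barrier in electronic energy above the reactant at its lowest located minimum at ωB97M-V/def2-TZVP//B3LYP-D3(BJ)/def2-SVP in the gas phase goes with the larger share of its change in bond order that C4-C2 has made at the transition state.

The other bond that breaks is C6-C2, on the side of C1 and its varied group. In the pair with a methylene carbon on C1, C6-C2 stands at 58% of its change in bond order at the transition state of the cyanomethyl member, and C6-C2 stands at 58% of its change in bond order at the transition state of the acetoxymethyl member. In the pair with a carbonyl carbon on C1, C6-C2 stands at 50% of its change in bond order at the transition state of the formyl member, and C6-C2 stands at 54% of its change in bond order at the transition state of the ethoxycarbonyl member. Within single members, the two bonds to C2 can be set side by side. Here C6-C2 and C4-C2 are about equally far along at the transition state of the cyanomethyl member, and C6-C2 and C4-C2 are about equally far along at the transition state of the acetoxymethyl member. For the formyl group on C1, at the transition state of the formyl member, C6-C2 is less advanced than C4-C2.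

The last quantity is a charge, taken on the atom closest to the varied group among those that lose a bond to C2. That atom is C6, one bond from C1. The pair with a methylene carbon on C1 has C6 with a charge of -0.12 e at the transition state of the cyanomethyl member and C6 with a charge of -0.10 e at the transition state of the acetoxymethyl member. The pair with a carbonyl carbon on C1 has C6 with a charge of -0.07 e at the transition state of the formyl member and C6 with a charge of -0.08 e at the transition state of the ethoxycarbonyl member.

Does the charge on C6 at the transition state go along with the barrier?

Among the four members, in every pair that differs in both, the lower barrier in electronic energy above the reactant at its lowest located minimum at ωB97M-V/def2-TZVP//B3LYP-D3(BJ)/def2-SVP in the gas phase goes with the less negative charge on C6 at the transition state; in one further pair the barrier differs though that charge does not.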